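Let us put the two molecules on the board and see what sits where. On the left stands `C=[N:8][C:7](=C)C`: C7 carries a methyl group and a double bond to a methylene end, and N8, joined to C7, has a double bond to a methylene end of its own. Next to it stands `N/[CH:9]=[CH:1]/O`, with an amino group on C9, a hydroxyl group on C1, and a double bond between those two carbons. On the right we write `C=[N:8][C@H:9](N)[C@@H:1](O)[C:7](=C)C`.

Now we trace the labels across. On the right, C7 is bonded to C1, and N8 is bonded to C9. So C7-C1 forms, N8-C9 forms, C7-N8 breaks, and C1-C9 drops to a single bond. The amino group stays on C9, the hydroxyl group stays on C1, and both double bonds to the methylene ends are still there on the right.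

At the saddle point these reacting atoms form a ring of four atoms: C7, N8, C9 and C1. We have that saddle point and the minima on both sides as optimised at B3LYP-D3(BJ)/def2-SVP, and each further level we bring in is a single point on those geometries. Two questions now stand on the board. How high is this barrier? And how far does the number differ from level to level?

Barriers are counted from the separated molecules; unless something else is named they are given in electronic energy, in the gas phase, at B3LYP-D3(BJ)/def2-SVP. For this step the calculation gives a 38.9 kcal/mol barrier in electronic energy above the separated molecules at B3LYP-D3(BJ)/def2-SVP in the gas phase. Which barrier do we get on the same structures from the next level on our list? Its single point yields a 45.2 kcal/mol barrier in electronic energy above the separated molecules at M06-2X/def2-TZVP//B3LYP-D3(BJ)/def2-SVP in the gas phase. Set against B3LYP-D3(BJ)/def2-SVP, M06-2X/def2-TZVP//B3LYP-D3(BJ)/def2-SVP raises the barrier, counted from the separated molecules, by 6.3 kcal/mol, both in electronic energy in the gas phase. We take the last level on our list, again as a single point on those structures. Here we arrive at a 43.8 kcal/mol barrier in electronic energy above the separated molecules at ωB97M-V/def2-TZVP//B3LYP-D3(BJ)/def2-SVP in the gas phase. Set against B3LYP-D3(BJ)/def2-SVP, ωB97M-V/def2-TZVP//B3LYP-D3(BJ)/def2-SVP raises the barrier, counted from the separated molecules, by 4.9 kcal/mol, both in electronic energy in the gas phase.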